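The forecaster had the two drawn structures, the list of bonds that change, and the method and medium to be used. It had no geometry, no energy and no bond order from any calculation.

The reactant is `[H]/N=[CH:6]/[C:5](=N/[H])[C:1](C)=[C:3](C)N` and the product is `[H]/N=[CH:6]/[C:3](C)(N)[C:1](C)=[C:5]=N`. In the reactant the iminomethyl carbon C6 is bonded to C5, the imine carbon. In the product C6 is bonded to C3, the carbon that bears a methyl and an amino group. C3-C6 forms and C5-C6 breaks. C1, with its own methyl group, stands between C5 and C3, so the four reacting atoms C6, C5, C1 and C3 make a ring of four at the transition state. On the drawn structures C1-C3 drops to a single bond and C5-C1 rises to a double bond, and the product is one molecule.

The forecaster reasoned that moving a carbon group over three carbons in one step is geometrically awkward and should cost a good deal. It expected the substituents to ease this by polarising the transition state. The forecaster argued that negative charge building on C6 could spread onto the imine nitrogen attached to it. It thought that the amino group would steady positive charge on C3, and that C1 with the nitrogen on C5 would take up the remaining electron pair. The forecaster concluded that the barrier should come down from what an unpolarised shift of this kind would need. It expected the product to lie somewhat above the reactant, and it guessed a central transition state. The forecaster pictured two partial bonds of like length, and it expected the forming one to be the longer of the two.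

Now the calculation, geometry before energy. The saddle point shows C3-C6 at 2.05 Å and C5-C6 at 1.84 Å at the transition state. For what follows on bonding, charges are IAO charges and bond orders are Wiberg bond orders in the IAO basis, at B3LYP-D3(BJ)/def2-SVP on the data set's geometries. The calculation gives a C3-C6 bond order of 0.41 at the transition state and a C5-C6 bond order of 0.52. On how far each has come: C3-C6 stands at 42% of its change in bond order, and C5-C6 stands at 49% of its change in bond order. Over both bonds, on average the two forming and breaking bonds stand at 45% of their change in bond order. The calculation also gives a synchronicity of 0.92 at the transition state. In the carbon frame it finds a C5-C1 bond order of 1.55 at the transition state and a C1-C3 bond order of 1.06. The charges speak to the polarised picture: the calculation puts -0.06 e on C6, 0.17 e on C5 and 0.22 e on C3.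

For the energies, what follows is electronic energy at B3LYP-D3/TZVP in the gas phase wherever nothing else is named, with each barrier counted from the reactant as the data set optimised it on its own. The energies are the RGD1 data set's own, at B3LYP-D3/TZVP; the set assigned the saddle point to this reaction with a trained classifier and reports no path followed from it at a DFT level; bond orders and charges are ours, at B3LYP-D3(BJ)/def2-SVP on the data set's geometries. For the forward step the calculation gives a 68.0 kcal/mol barrier in electronic energy at B3LYP-D3/TZVP in the gas phase (above the reactant as the data set optimised it on its own). Between the two sides it gives a reaction energy of 13.1 kcal/mol in electronic energy at B3LYP-D3/TZVP in the gas phase (between the molecules of the two sides, each as the data set optimised it on its own). For the way back it gives a 54.9 kcal/mol reverse barrier in electronic energy at B3LYP-D3/TZVP in the gas phase (above the product as the data set optimised it on its own).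

That leaves the verdicts, item by item. On the forming bond: the blind forecast of 2.15 Å for C3-C6 at the transition state came out 0.10 Å too long, which counts as a hit. On the breaking bond: the forecast of 2.05 Å for C5-C6 came out 0.21 Å too long. On the position of the saddle point: the blind forecast that the transition state would be central holds: this is a central transition state. On the height of the climb: the blind forecast of 34.0 kcal/mol for the barrier in electronic energy at B3LYP-D3/TZVP in the gas phase (above the reactant as the data set optimised it on its own) came out 34.0 kcal/mol too low.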